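In the reactant `Clc1ccc(/[CH:7]=[CH:9]\[CH2:6][O:2][CH:4]=[CH2:1])cc1`, oxygen O2 carries a vinyl group, C4 and C1, on one side and the allylic methylene C6 on the other. C6 is joined to C9, and C9 is doubly bonded to C7, which bears the chlorophenyl ring. On the way to `Clc1ccc([C@H:7]([CH2:1][CH:4]=[O:2])[CH:9]=[CH2:6])cc1`, C1-C7 forms and O2-C6 breaks. C4-O2 rises to a double bond, as does C6-C9. C1-C4 drops to a single bond, and so does C9-C7. The reacting atoms make a ring of six atoms at the transition state, in the boat shape.

What would one expect from these structures alone? The forecaster reasoned that trading an alkene and an ether bond for a carbonyl group should release energy. It reasoned that the product should give up the conjugation of the alkene with the aryl ring, and that this should trim the release. For the barrier, the forecaster thought that the aryl group on C7 would stabilise the character developing at that terminus. It expected the boat to lie above the chair because of eclipsing and a flagpole-type contact.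

How high is the climb? A convention comes before any value: what follows is electronic energy at ωB97M-V/def2-TZVP on geometries from B3LYP-D3(BJ)/def2-SVP in the gas phase wherever nothing else is named, with each barrier counted from the reactant at its lowest located minimum. The saddle point then stands for a barrier of 40.8 kcal/mol in electronic energy above the reactant at its lowest located minimum at ωB97M-V/def2-TZVP//B3LYP-D3(BJ)/def2-SVP in the gas phase. On that height: the blind forecast of 32.0 kcal/mol for the barrier in electronic energy above the reactant at its lowest located minimum at ωB97M-V/def2-TZVP//B3LYP-D3(BJ)/def2-SVP in the gas phase was 8.8 kcal/mol too low. The blind forecast of -16.0 kcal/mol for the reaction energy in electronic energy between the separate, relaxed molecules of the two sides at ωB97M-V/def2-TZVP//B3LYP-D3(BJ)/def2-SVP in the gas phase was 0.4 kcal/mol too low, which counts as a hit.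

What do the other kinds of energy make of the same saddle point? Zero-point energy leads to a barrier of 38.7 kcal/mol in electronic energy with zero-point energy above the reactant at its lowest located minimum at ωB97M-V/def2-TZVP//B3LYP-D3(BJ)/def2-SVP in the gas phase. The thermal terms lead to a barrier of 38.5 kcal/mol in enthalpy above the reactant at its lowest located minimum at ωB97M-V/def2-TZVP//B3LYP-D3(BJ)/def2-SVP in the gas phase. With entropy included, the calculation has a barrier of 39.3 kcal/mol in free energy (harmonic, 1 atm) above the reactant at its lowest located minimum at ωB97M-V/def2-TZVP//B3LYP-D3(BJ)/def2-SVP in the gas phase.

The treatment of low modes after Grimme places each vibration's entropy between that of a harmonic oscillator and that of a free rotor, closer to the rotor the softer the vibration, while zero-point energy and enthalpy stay harmonic. It yields a barrier of 39.1 kcal/mol in free energy (low modes after Grimme, 1 atm) above the reactant at its lowest located minimum at ωB97M-V/def2-TZVP//B3LYP-D3(BJ)/def2-SVP in the gas phase. At the other standard state there is a barrier of 39.1 kcal/mol in free energy (low modes after Grimme, 1 M) above the reactant at its lowest located minimum at ωB97M-V/def2-TZVP//B3LYP-D3(BJ)/def2-SVP in the gas phase.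

What do other levels give on the same geometries? Side by side, the barrier in electronic energy above the reactant at its lowest located minimum in the gas phase, always with the saddle point and the minima on both sides as optimised at B3LYP-D3(BJ)/def2-SVP, comes to 33.9 kcal/mol at B3LYP-D3(BJ)/def2-SVP, 36.1 kcal/mol at B3LYP/6-31G(d), 42.8 kcal/mol at M06-2X/6-31G(d), 37.7 kcal/mol at PBE0-D3(BJ)/def2-SVP and 40.8 kcal/mol at ωB97M-V/def2-TZVP. Among the shifts, set against B3LYP-D3(BJ)/def2-SVP, M06-2X/6-31G(d)//B3LYP-D3(BJ)/def2-SVP raises the barrier, counted from the reactant at its lowest located minimum, by 9.0 kcal/mol, both in electronic energy in the gas phase.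

What does a surrounding medium change? For acetonitrile, going from the gas phase to the SMD (solvation model based on density) continuum model of acetonitrile at B3LYP-D3(BJ)/def2-SVP, in electronic energy, lowers the barrier, counted from the reactant at its lowest located minimum, by 1.3 kcal/mol. For toluene, going from the gas phase to the SMD (solvation model based on density) continuum model of toluene at B3LYP-D3(BJ)/def2-SVP, in electronic energy, moves the barrier, counted from the reactant at its lowest located minimum, by 0.6 kcal/mol, which counts as about the same.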